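At the reactant end of the path stands `C[C:5]1(C)[C:2](=O)[O:6][C@@H:1]1c1ccc(Br)cc1`, a four-membered lactone. The ring runs from C5 through C2 and O6 to C1, and C1 is bonded back to C5. C5 carries two methyl groups, C2 carries the carbonyl oxygen, and C1 carries one hydrogen and a bromophenyl group. The step as drawn is `C[C:5]1(C)[C:2](=O)[O:6][C@@H:1]1c1ccc(Br)cc1>>C[C:5](C)=[C:2]=O.Brc1ccc([CH:1]=[O:6])cc1`. Two bonds of the ring break, C5-C1 and O6-C2. C5-C1 joins two carbons, and O6-C2 joins the ring oxygen to the carbonyl carbon. One fragment keeps C5 and C2 with the two methyl groups: `C[C:5](C)=[C:2]=O`. The other keeps C1 and O6 with the bromophenyl group: `[O:6]=[CH:1]c1ccc(Br)cc1`. In the fragment with the methyl groups, C5-C2 rises to a double bond. In the fragment with the bromophenyl group, C1-O6 rises to a double bond. The bonds to the methyl groups and to the bromophenyl group stay as drawn on both sides. As drawn, from left to right, this step is a [2+2] cycloreversion of a beta-lactone to a ketene and a carbonyl compound.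

What stays open is the sequence of the two breakages, the place of the transition state and its height. Following the two ring bonds calls for energies and bond orders. Barriers are counted from the minimum at the reactant end of the path; unless something else is named they are given in electronic energy, in the gas phase, at B3LYP-D3(BJ)/def2-SVP. By bond order is meant the Wiberg bond order in the IAO basis, by charge the IAO charge.

Attention goes to the atom pairs C5 and C1, and O6 and C2, which hold the two breaking bonds. At 2% of the stretch of the path in which the bonds change the electronic energy at B3LYP-D3(BJ)/def2-SVP in the gas phase is 19.4 kcal/mol above the minimum at the reactant end of the path, with C5-C1 at 1.64 Å (bond order 0.89), O6-C2 at 1.38 Å (0.98). Do C5-C1 and O6-C2 change together or one after the other? Along the path C5-C1 changes before O6-C2. The bond to look at now is C5-C1, beside O6-C2 in the same ring. At 50% of the stretch of the path in which the bonds change the electronic energy at B3LYP-D3(BJ)/def2-SVP in the gas phase is 45.1 kcal/mol above the minimum at the reactant end of the path, with C5-C1 at 2.21 Å (bond order 0.50), O6-C2 at 1.44 Å (0.84). The point at 50% of that stretch is not the path's end: its energy stands 20.3 kcal/mol above the minimum at the product end of the path. The calculation gives the step a 24.8 kcal/mol reaction energy in electronic energy between the minima at the two ends of the path at B3LYP-D3(BJ)/def2-SVP in the gas phase.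

Where does the transition state lie? The transition state comes at 77% of the stretch of the path in which the bonds change. Judged by how far the bond changes have come, the transition state is late. The path has a single stage. Which of the two ring bonds has come further at the transition state? At the transition state, C5-C1 is further along than O6-C2. At what point of the stretch is each of the two bonds half changed? C5-C1 is half changed at 53% of the stretch of the path in which the bonds change, and O6-C2 is half changed at 76% of that stretch.

How high does the transition state stand? The calculation assigns it a barrier in electronic energy above the minimum at the reactant end of the path at B3LYP-D3(BJ)/def2-SVP in the gas phase that comes to 51.3 kcal/mol. Beside it stands a barrier in electronic energy above the minimum at the reactant end of the path at ωB97M-V/def2-TZVP//B3LYP-D3(BJ)/def2-SVP in the gas phase that comes to 60.1 kcal/mol.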